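Give one diene and one aldehyde four ways to close a ring: which of the four comes to the smallest barrier? Start with the partners, as you would at the board. The diene is `CC(=O)O/[CH:1]=[CH:6]/[CH:9]=[CH:3]/C`, with the ester oxygen on C1 and the methyl group on C3. The aldehyde is `FC[CH:7]=[O:2]`, and its reacting bond is C7-O2. Each end of the diene has to take one end of that carbonyl group, and a ring of six atoms closes.

How many ways are there to do that? Begin with path 1: `CC(=O)O/[CH:1]=[CH:6]/[CH:9]=[CH:3]/C.FC[CH:7]=[O:2]>>CC(=O)O[C@@H:1]1[CH:6]=[CH:9][C@H:3](C)[C@H:7](CF)[O:2]1`. Here C3-C7 forms and C1-O2 forms, and the ring oxygen ends up on the carbon that carries the ester group. Path 3 pairs the ends the other way: `CC(=O)O/[CH:1]=[CH:6]/[CH:9]=[CH:3]/C.FC[CH:7]=[O:2]>>CC(=O)O[C@@H:1]1[CH:6]=[CH:9][C@H:3](C)[O:2][C@@H:7]1CF`. Now C1-C7 forms and C3-O2 forms, and the ring oxygen ends up on the carbon that carries the methyl group.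

And the other two? Path 2 makes the same bonds as path 1 and ends in `CC(=O)O[C@@H:1]1[CH:6]=[CH:9][C@H:3](C)[C@@H:7](CF)[O:2]1`, with the opposite configuration at C7. Path 4 makes the same bonds as path 3 and ends in `CC(=O)O[C@@H:1]1[CH:6]=[CH:9][C@H:3](C)[O:2][C@H:7]1CF`, again with the opposite configuration at C7. So the names have to tell them apart: paths 1 and 3 go through an endo transition state, paths 2 and 4 through an exo one. In every case, C6-C9 rises to a double bond, while C1-C6, C3-C9 and C7-O2 drop to single bonds.

You now have the fork, and three questions stand open. How far have the new bonds come at each transition state? How high is each barrier? What sets the four transition states apart?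

Take the first question, and fix the terms before you do: by bond order is meant the Wiberg bond order in the IAO basis, by charge the IAO charge, at B3LYP-D3(BJ)/def2-SVP. For the endo pair, the two forming bonds have made 39% of their change in bond order on average at the transition state of path 1, and the two forming bonds have made 42% of their change in bond order on average at the transition state of path 3. The exo pair is next: the two forming bonds have made 40% of their change in bond order on average at the transition state of path 2, and the two forming bonds have made 41% of their change in bond order on average at the transition state of path 4.

Now the heights. The level is ωB97M-V/def2-TZVP//B3LYP-D3(BJ)/def2-SVP in the gas phase, the energies are given in electronic energy and a barrier is counted from the separated molecules, unless something else is named. For the first endo structure, the calculation comes to an 18.2 kcal/mol barrier in electronic energy above the separated molecules at ωB97M-V/def2-TZVP//B3LYP-D3(BJ)/def2-SVP in the gas phase on path 1. Beside it stands a 20.1 kcal/mol barrier in electronic energy above the separated molecules at ωB97M-V/def2-TZVP//B3LYP-D3(BJ)/def2-SVP in the gas phase on path 3. The exo pair starts with a 20.7 kcal/mol barrier in electronic energy above the separated molecules at ωB97M-V/def2-TZVP//B3LYP-D3(BJ)/def2-SVP in the gas phase on path 2. Its partner comes to a 21.2 kcal/mol barrier in electronic energy above the separated molecules at ωB97M-V/def2-TZVP//B3LYP-D3(BJ)/def2-SVP in the gas phase on path 4.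

So what is the verdict? Path 1 is favoured over path 3, of the paths computed. Put the endo pair side by side: going from path 3 to path 1 lowers the barrier in electronic energy above the separated molecules at ωB97M-V/def2-TZVP//B3LYP-D3(BJ)/def2-SVP in the gas phase by 1.9 kcal/mol, from 20.1 kcal/mol to 18.2 kcal/mol. Keep the bonds of path 1 and change the name: going from path 2 to path 1 lowers the barrier in electronic energy above the separated molecules at ωB97M-V/def2-TZVP//B3LYP-D3(BJ)/def2-SVP in the gas phase by 2.5 kcal/mol, from 20.7 kcal/mol to 18.2 kcal/mol. And the exo pair? There, the barrier in electronic energy above the separated molecules at ωB97M-V/def2-TZVP//B3LYP-D3(BJ)/def2-SVP in the gas phase on path 4, 21.2 kcal/mol, and that on path 2, 20.7 kcal/mol, are about the same.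

Now the products. In rising order of the reaction energy in electronic energy between the separate, relaxed molecules of the two sides at ωB97M-V/def2-TZVP//B3LYP-D3(BJ)/def2-SVP in the gas phase: path 2, -33.1 kcal/mol; path 1, -31.6 kcal/mol, and path 3, -31.0 kcal/mol, about the same; path 4, -29.3 kcal/mol. Does the reaction energy go along with the barrier here?

Among the four paths, in two of the three pairs that differ in both, the lower barrier in electronic energy above the separated molecules at ωB97M-V/def2-TZVP//B3LYP-D3(BJ)/def2-SVP in the gas phase goes with the lower reaction energy between the separate, relaxed molecules of the two sides, in the other one with the higher: the two do not go one way together; in one further pair the barrier differs though the reaction energy does not.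

Back to the transition states: how evenly do the two new bonds form? The calculation sets the paths side by side, in rising order of the synchronicity at the transition state: path 1, 0.78; path 2, 0.86, and path 4, 0.86, and path 3, 0.89, about the same. Which new bond has come further on path 1? There, at the transition state of path 1, C3-C7 is further along than C1-O2. And where does each transition state stand along its path? The transition state of path 1 is early, and the transition state of path 3 is central. For the exo pair, the transition state of path 2 is central, and the transition state of path 4 is central.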